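I start at the reactant end, with the two molecules exactly as drawn, and I write the step down: `C[C:7](C)=[C:4]=O.CC(=O)N(C)[C:5]#[C:6]C(F)(F)F>>CC(=O)N(C)[C:5]1=[C:6](C(F)(F)F)[C:7](C)(C)[C:4]1=O`. The step drawn here, read from left to right, is a [2+2] cycloaddition of a ketene with an alkyne to a cyclobutenone.

I read the left side atom by atom. C7 carries two methyl groups and is double-bonded to C4. C4 is also double-bonded to the oxygen. That is one molecule. In the other, C5 is triple-bonded to C6. C5 carries a nitrogen, and that nitrogen carries a methyl group and an acetyl group. C6 carries the trifluoromethyl group.

Now the right side. The product holds a four-membered ring with a ketone in it. The ring takes two atoms from each molecule. C4 and C7 come from one molecule, C5 and C6 from the other. C7-C6 is a new bond. C4-C5 is a new bond. Each joins a carbon of one molecule to a carbon of the other. C7-C4 is double on the left and single on the right. C5-C6 is triple on the left and double on the right. The nitrogen stays on C5, the trifluoromethyl group stays on C6, and the two methyl groups stay on C7. The oxygen stays on C4. That is the bookkeeping. I commit to it and go on.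

Now I fix the terms. The setting, unless another is named: electronic energy, B3LYP-D3(BJ)/def2-SVP, the gas phase, with a barrier measured from the complex of the two partners. Bond orders are Wiberg bond orders in the IAO basis and charges are IAO charges.

I take C7 with C6, then C4 with C5. 2% of the way along the stretch of the path in which the bonds change, the electronic energy at B3LYP-D3(BJ)/def2-SVP in the gas phase lies 19.9 kcal/mol above the complex of the two partners; C7-C6 measures 2.91 Å (bond order 0.02), C4-C5 measures 2.32 Å (0.09).

Where does the transition state lie? The transition state lies at 17% of the stretch of the path in which the bonds change. How high does it stand? The calculation gives a barrier of 27.7 kcal/mol in electronic energy above the complex of the two partners at B3LYP-D3(BJ)/def2-SVP in the gas phase. Beside it stands a barrier of 31.5 kcal/mol in electronic energy above the complex of the two partners at ωB97M-V/def2-TZVP//B3LYP-D3(BJ)/def2-SVP in the gas phase.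

How far have the two new bonds come at that point? The two forming bonds have made 30% of their change in bond order at the transition state, on average: by that measure (under 40% early, over 60% late) it is early; where it lies on the way, in per cent of the stretch, is another measure. Which of them is further along there? At the transition state, C4-C5 is further along than C7-C6. Do they change together or one after the other? Along the path C4-C5 changes before C7-C6. Bond by bond, C4-C5 reaches half of its change at 18% of the stretch of the path in which the bonds change, and C7-C6 reaches half of its change at 60% of that stretch. The path has a single stage.

Then I return to C7-C6 and C4-C5. 50% of the way along the stretch of the path in which the bonds change, the electronic energy at B3LYP-D3(BJ)/def2-SVP in the gas phase lies 21.3 kcal/mol above the complex of the two partners; C7-C6 measures 2.45 Å (bond order 0.39), C4-C5 measures 1.54 Å (0.82).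

The point at 50% of that stretch is not the path's end: its energy stands 65.8 kcal/mol above the minimum at the product end of the path. The computed step carries a -44.5 kcal/mol reaction energy in electronic energy between the minima at the two ends of the path at B3LYP-D3(BJ)/def2-SVP in the gas phase.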